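The groups at the reacting atoms can be read straight off the drawing: `N[O:8][CH3:6].C[CH:9]=[O:2]>>C[C@H:9]([O:2][CH3:6])[O:8]N`. In this step, as in every member of its class, two carbon-oxygen bonds form, a carbon-oxygen bond breaks and a carbon-oxygen double bond becomes a single bond; the members are steps that start from two molecules, all from a public data set and recomputed here. The class takes in which changing bonds share an atom and leaves out all else in a structure; in size the members go up to 10 non-hydrogen atoms. Methoxyamine is a short chain: the methyl carbon C6 sits on O8, and O8 sits on a nitrogen that carries two hydrogens. Acetaldehyde brings a carbonyl group, C9 doubly bonded to O2; C9 also carries a hydrogen and a methyl group, and O2 carries nothing else. Both molecules are open chains with no formal charge. Four atoms take part in the bond changes, C6, O8, C9 and O2, and at the saddle point they form a ring of four atoms. O8-C9 forms, joining the oxygen of methoxyamine to the carbonyl carbon. C6-O8 breaks and C6-O2 forms, which puts the methyl group on the former carbonyl oxygen. C9-O2 drops to a single bond. C9 now bears four different groups: a hydrogen, a methyl group, a methoxy group through O2, and the oxygen O8 with its amino group. That makes C9 a stereocentre, and the product is drawn as one of its two mirror forms. The geometries come from B3LYP-D3(BJ)/def2-SVP; the barriers, electronic energies in the gas phase, count from the separated molecules. Between B3LYP-D3(BJ)/def2-SVP and ωB97M-V/def2-TZVP this step's barrier moves by +4.6 kcal/mol: from 60.0 kcal/mol to 64.6 kcal/mol. For that change the class's median is +2.9 kcal/mol over 102 steps computed alike; eight of ten lie between +1.4 kcal/mol and +4.6 kcal/mol; this step lies at the upper edge of that span. What carries over to a next step computed alike is the barrier at B3LYP-D3(BJ)/def2-SVP plus the class's median, with an allowance of 1.7 kcal/mol, as an estimate of the barrier at ωB97M-V/def2-TZVP: the sum lay that near in eight of ten or more of the steps counted. For this step the sum of 60.0 kcal/mol and the median is 62.9 kcal/mol; the barrier at ωB97M-V/def2-TZVP is 64.6 kcal/mol, 1.7 kcal/mol away, within the allowance; without the median the distance is 4.6 kcal/mol. This step is one of the 102 steps counted.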